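I start with what is drawn. The first partner is `C[C:9](N)=[CH2:3]`. C9 carries a methyl group and an amino group, and it is doubly bonded to the methylene end C3. The second partner is `NN[CH:5]([OH:8])[NH2:6]`. C5 carries three things: the hydroxyl group made of O8 and H8, the amino nitrogen N6, and a hydrazinyl group. The products are `C[C:9](N)([CH3:3])[NH2:6]` and `NN[CH:5]=[O:8]`.

Now I list the changes. C3-H8 forms. C9-N6 forms. H8-O8 breaks. N6-C5 breaks. C9-C3 drops to a single bond. C5-O8 rises to a double bond. I count the reacting atoms: C3, C9, N6, C5, O8, H8. At the transition state they close a ring of six atoms.

What would one expect from the structures alone? The forecaster reasoned that the amino group on C9 should make C3 a ready acceptor for a proton-like hydrogen. It reasoned that N6 would be a poor nucleophile until O8 had taken on negative character. The forecaster pictured the hydrogen moving across, with iminium character at C9 that would then draw N6 in. So C3-H8 was expected to change ahead of N6-C5. The forecaster concluded that the path would run in two stages through one saddle point. On the height, the forecaster argued that a hydroxyl hydrogen should be a weak acid and that the enamine carbon should be only moderately basic. It thought that exchanging one carbon-nitrogen bond for another would cost energy ahead of any payback from the carbonyl group. The forecaster assumed the hydrazinyl group would help somewhat. The saddle point was expected about midway along.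

Now I walk the path. I fix my conventions and move on: barriers are counted from the complex of the two partners; unless something else is named they are given in electronic energy, in the gas phase, at B3LYP-D3(BJ)/def2-SVP. One definition as well: by bond order is meant the Wiberg bond order in the IAO basis.

I look at the reactant end and ask where H8 stands between O8 and C3. There, at 2% of the stretch of the path in which the bonds change the electronic energy at B3LYP-D3(BJ)/def2-SVP in the gas phase is 19.5 kcal/mol above the complex of the two partners, with C3-H8 at 1.78 Å (bond order 0.12), C9-N6 at 2.65 Å (0.01), H8-O8 at 1.00 Å (0.73), N6-C5 at 1.47 Å (0.98).

Where is the top? In the calculation the transition state lies at 33% of the stretch of the path in which the bonds change. The climb to it comes out as a barrier of 39.0 kcal/mol in electronic energy above the complex of the two partners at B3LYP-D3(BJ)/def2-SVP in the gas phase. Beside it I set the second level, which yields a barrier of 44.7 kcal/mol in electronic energy above the complex of the two partners at ωB97M-V/def2-TZVP//B3LYP-D3(BJ)/def2-SVP in the gas phase. On the height, the blind forecast of 33.0 kcal/mol for the barrier in electronic energy above the complex of the two partners at B3LYP-D3(BJ)/def2-SVP in the gas phase was 6.0 kcal/mol too low. The blind forecast that the transition state would be central holds: judged by how far the bond changes have come, the transition state is central.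

Next question: in which sequence do the four bonds change? For the hydrogen, along the path H8-O8 and C3-H8 change together. For the nitrogen end, along the path C3-H8 changes before C9-N6. The sequence against the outlook: the blind forecast that C3-H8 would change before N6-C5 along the path holds: along the path N6-C5 lags behind C3-H8.

Past the top I turn to N6 and ask where it stands between C5 and C9. The computed path says that at 75% of the stretch of the path in which the bonds change the electronic energy at B3LYP-D3(BJ)/def2-SVP in the gas phase is 18.0 kcal/mol above the complex of the two partners, with C3-H8 at 1.09 Å (bond order 0.90), C9-N6 at 1.72 Å (0.80), H8-O8 at 1.90 Å (0.04), N6-C5 at 1.89 Å (0.39).

That leaves the shape of the whole path: the blind forecast that the path would run in two stages does not hold: the path has a single stage.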